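On seeing `C[N:7]=[N+:9]=[N-:8].Clc1cccc([C:2]#[CH:6])c1>>C[n:7]1[n:9][n:8][c:2](-c2cccc(Cl)c2)[cH:6]1`, the forecaster thought of a five-membered ring closing through two new bonds in one go. The step drawn here, read from left to right, is a 1,3-dipolar cycloaddition of an azide to an alkyne. Partner A is `C[N:7]=[N+:9]=[N-:8]`, which bears N7, N8 and N9, and partner B is `[CH:6]#[C:2]c1cccc(Cl)c1`, which bears C2 and C6.

Reading the drawing for my own later use: N7 carries the methyl group, N9 is the middle nitrogen of the chain, and N8 is its bare end. C2 carries the aryl ring with its chlorine, and C6 is the terminal carbon with its hydrogen. In the product N7 is bonded to C6 and N8 to C2, so the ring runs N7, N9, N8, C2, C6. Two bonds form, N7-C6 and N8-C2.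

Now the blind reasoning, starting with the barrier. The forecaster reasoned that both partners would have to lose their linearity on the way to the ring. It expected only a moderate orbital match between the azide and a simple alkyne. The aryl group on C2 should help a little by lowering the empty orbital of the alkyne, and the chlorine should pull weakly in the same direction. From these points the forecaster inferred a figure for the barrier.

Next, the two contacts. The forecaster mistook N7 for the electron-poor end of the azide, though this substituted nitrogen is the nucleophilic end, and reasoned that C6 would be the electron-rich end of the alkyne. On that basis it expected N7-C6 to be the better matched contact and the tighter of the two. N8-C2 should be the looser one, since the new bond there would have to form against the conjugation of the triple bond with the arene. The forecaster assigned a length to each contact on that reasoning.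

Last, the look of the saddle point. Both bonds should still be long beside their final single-bond lengths. The forecaster pictured an alkyne already bent and an azide already folded, and it concluded that the transition state would be central.

How high is the climb? Energies come in here. The setting, unless another is named: electronic energy, ωB97M-V/def2-TZVP//B3LYP-D3(BJ)/def2-SVP, the gas phase, with a barrier measured from the separated molecules. Across the levels tried in the calculation, the barrier in electronic energy above the separated molecules in the gas phase, always with the saddle point and the minima on both sides as optimised at B3LYP-D3(BJ)/def2-SVP, comes to 14.7 kcal/mol at B3LYP-D3(BJ)/def2-SVP, 20.0 kcal/mol at M06-2X/6-311+G(d,p), 22.6 kcal/mol at M06-2X/def2-TZVP, 18.5 kcal/mol at ωB97X-D/def2-SVP and 20.1 kcal/mol at ωB97M-V/def2-TZVP. The blind forecast of 25.0 kcal/mol for the barrier in electronic energy above the separated molecules at ωB97M-V/def2-TZVP//B3LYP-D3(BJ)/def2-SVP in the gas phase was 4.9 kcal/mol too high. Between the two sides of the drawing, the calculation has a -76.5 kcal/mol reaction energy in electronic energy between the separate, relaxed molecules of the two sides at ωB97M-V/def2-TZVP//B3LYP-D3(BJ)/def2-SVP in the gas phase.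

On to the geometry, one new bond at a time. The computed path has an N7-C6 distance of 1.36 Å at the product end of the path and an N7-C6 distance of 2.14 Å at the transition state. The forecast of 2.17 Å for N7-C6 was 0.03 Å too long, which counts as a hit. Then the other new bond, where the path has an N8-C2 distance of 1.37 Å at the product end of the path and an N8-C2 distance of 2.28 Å at the transition state. The forecast of 2.28 Å for N8-C2 was exactly right, which counts as a hit. Side by side, N8-C2 at the transition state, 2.28 Å, is longer than N7-C6, 2.14 Å.

How far have the bonds come at the saddle point? By bond order is meant the Wiberg bond order in the IAO basis, by charge the IAO charge, at B3LYP-D3(BJ)/def2-SVP. For the new bonds, the bond order of N7-C6 at the transition state, 0.30, and that of N8-C2, 0.26, are about the same. The old bonds of the two partners show a bond order of 2.50 for C6-C2 at the transition state, a bond order of 1.46 for N7-N9 and a bond order of 2.14 for N9-N8. Charge crosses between the partners as well: partner A has given up 0.03 e of charge at the transition state, and partner B has taken up 0.03 e of charge at the transition state. For the path as a whole, along the path the bonds change in one stage. In terms of progress, N7-C6 has covered 23% of the way to its product bond order at the transition state, and N8-C2 has covered 20% of the way to its product bond order. N7-C6 and N8-C2 are about equally far along at the transition state. On average the two forming bonds stand at 21% of their change in bond order at the transition state. The blind forecast that the transition state would be central does not hold: the saddle point is early.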